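`[CH3:8][OH:1].FC(F)(F)[C:9](c1ccccn1)=[O:2]>>[CH2:8]=[O:1].FC(F)(F)[C@H:9](c1ccccn1)[OH:2]`

`[CH3:8][OH:1].N#Cc1cccc([C:9](C(F)(F)F)=[O:2])c1>>[CH2:8]=[O:1].N#Cc1cccc([C@@H:9](C(F)(F)F)[OH:2])c1`

Taken from left to right as drawn, the one reaction is an uncatalysed transfer of two hydrogens from an alcohol to a carbonyl group and so is the other.

The 2-pyridyl member and the 3-cyanophenyl member share methanol on the left-hand side and formaldehyde on the right-hand side. In methanol the carbon is C8 and the oxygen O1, with H8 on C8 and H1 on O1. Each member also has a trifluoromethyl ketone on the left-hand side, with C9 as its carbonyl carbon and O2 as its carbonyl oxygen, and the matching secondary alcohol on the right-hand side. The bond changes are the same in both. Two bonds stand on the right-hand side that are absent on the left: H8-C9 and H1-O2. Two bonds of the left-hand side are gone: H8-C8 and O1-H1. C8-O1 rises to a double bond, and C9-O2 drops to a single bond. On the right-hand side, C9 carries four different groups and is drawn with a defined configuration.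

The one group that differs is the ring on C9: a 2-pyridyl group in the 2-pyridyl member, a 3-cyanophenyl group in the 3-cyanophenyl member. On both sides of each reaction, that ring sits directly on C9, an atom whose bonds change, and a ring carbon makes the attachment. In the 2-pyridyl group, the ring nitrogen stands next to that ring carbon. In the 3-cyanophenyl group, the cyano group stands meta to it, away from the atoms whose bonds change.

Which member has the lower, that is the more negative, reaction energy is said only for differences above 1.0 kcal/mol; either member's reaction energy is a difference between the separate, relaxed molecules of the two sides: right-hand side less left-hand side; structures are not part of the comparison: reactants and products are the gas-phase ones in both media; neither the kind of energy nor the level changes: each number is an electronic reaction energy at B3LYP-D3(BJ)/def2-SVP.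

In the gas phase, -3.0 kcal/mol is computed as the reaction energy of the 2-pyridyl member, 1.3 kcal/mol as that of the 3-cyanophenyl member: the 2-pyridyl member is lower in reaction energy by 4.3 kcal/mol.

In a conductor-like polarizable continuum model of toluene the reaction energy of the 2-pyridyl member is -2.5 kcal/mol and that of the 3-cyanophenyl member 0.8 kcal/mol; the difference comes to 3.3 kcal/mol, and the lower value belongs to the 2-pyridyl member.

The difference, the 3-cyanophenyl member's reaction energy less the 2-pyridyl member's, is what a formal exchange would cost or give: the 3-cyanophenyl member's reaction forwards together with the 2-pyridyl member's backwards.

Between the gas phase and the conductor-like model of toluene the shifts in reaction energy are +0.5 kcal/mol for the 2-pyridyl member, -0.5 kcal/mol for the 3-cyanophenyl member; the difference was +4.3 kcal/mol and becomes +3.3 kcal/mol: a change of 1.0 kcal/mol.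

The count for this class covers 242 pairs built from 215 reactions: this change of medium shifts a reaction energy by 0.5 kcal/mol and the difference within a pair by 0.3 kcal/mol, median sizes; in eight pairs out of ten the difference changes by at most 0.6 kcal/mol; for the 153 pairs that can be ranked in the gas phase, the ranking in the conductor-like model of toluene is the same in 146, reversed in none and too close to call in 7; this pair is part of that count.

For one more pair from the class, carry the difference in the gas phase over unchanged; eight times out of ten the difference in the conductor-like model of toluene lies within 0.6 kcal/mol of that; of the 153 ranked pairs the ranking survives in 146; single reaction energies are shifted more, but less than twice as much: 0.5 kcal/mol against 0.3 kcal/mol in the median; agreement between the two settings is counted; the accuracy of the continuum model is a separate matter.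

The rule, applied to this pair, misses by 1.0 kcal/mol, outside the 0.6 kcal/mol allowed; and the 2-pyridyl member keeps the lower reaction energy from the gas phase to the conductor-like model of toluene.

How often such an estimate holds was counted on some computed cases of the class; for further cases it may hold less often.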